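As drawn in `[CH:2]#[N+:9][NH-:8].CC(C)[C:1](C)=[CH2:5]>>CC(C)[C@:1]1(C)[CH:2]=[N:9][NH:8][CH2:5]1`, the alkene carbon C1 bears a methyl group and an isopropyl group, the other alkene carbon C5 is a methylene end with two hydrogens, and the nitrile imine has one hydrogen on its carbon C2 and one on N8. The step drawn here, read from left to right, is a 1,3-dipolar cycloaddition of a nitrile imine to an alkene. The nitrile imine is a chain of three atoms, C2, N9 and N8, with a triple bond from C2 to N9, a formal positive charge on N9 and a formal negative charge on N8. The alkene is a hydrocarbon whose double bond joins C1 to C5. The new bond C2-C1 forms at the carbon end of the chain, and the new bond N8-C5 forms at its nitrogen end. C1-C5 drops to a single bond, and C2-N9 is drawn as a double bond in the product. The product carries no formal charge and is a five-membered ring of C1, C2, N9, N8 and C5, with a defined configuration drawn at C1. As its zero a barrier has the separated molecules; nothing was optimised in a solvent model: the gas-phase geometries are kept, and the energy in such a model is computed on them as they are; barriers are told in electronic energy, at B3LYP-D3(BJ)/def2-SVP. This step has a barrier of 7.4 kcal/mol in the gas phase and one of 9.8 kcal/mol in a conductor-like polarizable continuum model of acetonitrile, and the shift is +2.4 kcal/mol. With 217 steps of this class counted, eight of ten shifts lie from +1.4 kcal/mol to +3.0 kcal/mol, around a median of +2.2 kcal/mol; this step belongs to those counted and lies within that span. If a further step of this class is in question, add 2.2 kcal/mol to the value in the gas phase, and the result estimates that step's barrier in the conductor-like model of acetonitrile, the margin being 0.8 kcal/mol, the span's greatest distance from the median; the margin is as wide as the shift scatters in the class and says nothing of a model's accuracy. For the step at hand, 7.4 kcal/mol plus 2.2 kcal/mol gives 9.6 kcal/mol, beside 9.8 kcal/mol computed in the conductor-like model of acetonitrile, and that leaves 0.2 kcal/mol, inside the margin; the barrier in the gas phase, left as it is, lies 2.4 kcal/mol from the value computed in the conductor-like model of acetonitrile.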